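The reactant `O=[S:9]1(=O)[CH2:5][CH:7]=[CH:4][C@@H:8]1c1ccc(Cl)cc1` is a five-membered ring that holds a sulfonyl group and one carbon-carbon double bond. Sulfur S9 is bonded to two ring carbons: the methylene carbon C5 and C8, which bears a hydrogen and a phenyl ring with a chlorine at its para position. C7 and C4 lie between these two carbons and share the double bond. Both C5-S9 and C8-S9 break, and S9 leaves with its two oxygens as sulfur dioxide, `O=S=O`. C5-C7 rises to a double bond, C4-C8 rises to a double bond, and C7-C4 drops to a single bond. The organic product is the diene `[CH2:5]=[CH:7]/[CH:4]=[CH:8]\c1ccc(Cl)cc1`, with the aryl ring on C8.

The forecaster reasoned that the aryl ring should weaken C8-S9 because the character developing at C8 would spread into the ring. It expected the barrier to lie under that of the unsubstituted parent ring. Two strong carbon-sulfur bonds would be traded for one additional carbon-carbon pi bond, conjugation with the aryl ring and the strong bonding within sulfur dioxide. The forecaster concluded that the reaction energy should be endothermic.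

For the numbers that follow, unless something else is named, an energy here is an electronic energy at ωB97M-V/def2-TZVP on geometries from B3LYP-D3(BJ)/def2-SVP in the gas phase, and a barrier is counted from the reactant at its lowest located minimum. The saddle point stands, in the calculation, at a barrier in electronic energy above the reactant at its lowest located minimum at ωB97M-V/def2-TZVP//B3LYP-D3(BJ)/def2-SVP in the gas phase that comes to 34.4 kcal/mol. On the height of this saddle point, the blind forecast of 30.0 kcal/mol for the barrier in electronic energy above the reactant at its lowest located minimum at ωB97M-V/def2-TZVP//B3LYP-D3(BJ)/def2-SVP in the gas phase lies 4.4 kcal/mol under the calculated value. Between the two ends of the step, the calculation has a reaction energy of 15.9 kcal/mol in electronic energy between the separate, relaxed molecules of the two sides at ωB97M-V/def2-TZVP//B3LYP-D3(BJ)/def2-SVP in the gas phase. The blind forecast of 10.0 kcal/mol for the reaction energy in electronic energy between the separate, relaxed molecules of the two sides at ωB97M-V/def2-TZVP//B3LYP-D3(BJ)/def2-SVP in the gas phase lies 5.9 kcal/mol under the calculated value.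

Now the kinds of energy, beginning with the vibrations. Zero-point energy comes first, with a barrier in electronic energy with zero-point energy above the reactant at its lowest located minimum at ωB97M-V/def2-TZVP//B3LYP-D3(BJ)/def2-SVP in the gas phase that comes to 32.6 kcal/mol. Enthalpy is next, at a barrier in enthalpy above the reactant at its lowest located minimum at ωB97M-V/def2-TZVP//B3LYP-D3(BJ)/def2-SVP in the gas phase that comes to 32.9 kcal/mol. The harmonic treatment of free energy brings a barrier in free energy (harmonic, 1 atm) above the reactant at its lowest located minimum at ωB97M-V/def2-TZVP//B3LYP-D3(BJ)/def2-SVP in the gas phase that comes to 32.3 kcal/mol. The treatment of low modes after Grimme places the entropy of each vibration between that of a harmonic oscillator and that of a free rotor, closer to the rotor the softer the vibration, while zero-point energy and enthalpy stay harmonic. This treatment brings a barrier in free energy (low modes after Grimme, 1 atm) above the reactant at its lowest located minimum at ωB97M-V/def2-TZVP//B3LYP-D3(BJ)/def2-SVP in the gas phase that comes to 32.1 kcal/mol. The change of standard state comes last among the kinds of energy, with a barrier in free energy (harmonic, 1 M) above the reactant at its lowest located minimum at ωB97M-V/def2-TZVP//B3LYP-D3(BJ)/def2-SVP in the gas phase that comes to 32.3 kcal/mol. With the Grimme treatment, the same change brings a barrier in free energy (low modes after Grimme, 1 M) above the reactant at its lowest located minimum at ωB97M-V/def2-TZVP//B3LYP-D3(BJ)/def2-SVP in the gas phase that comes to 32.1 kcal/mol.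

The count also has a second starting point, the minimum at the reactant end of the path, and from there the calculation has a barrier in electronic energy above the minimum at the reactant end of the path at ωB97M-V/def2-TZVP//B3LYP-D3(BJ)/def2-SVP in the gas phase that comes to 33.8 kcal/mol.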